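Groups first, straight from `C#C[CH2:9][O:1][NH:4]CC>>C#C[CH2:9][N@@H+:4](CC)[O-:1]`: C9 is a methylene carbon carrying an ethynyl group and is tied to O1, and O1 is tied in turn to N4, which carries an ethyl group and one hydrogen. The reactant is a neutral, open-chain alkoxyamine with no ring and no formal charge. The class of this step gathers steps that start from one molecule, drawn from two public data sets and recomputed alike, in each of which, as here, a carbon-nitrogen bond forms and a carbon-oxygen bond breaks. Of a structure only the changing bonds, and which of them have an atom in common, decide on membership; 10 non-hydrogen atoms is the largest member's size.

Back to this molecule. The reacting atoms make a chain as drawn, C9, O1, N4, with O1 in the middle. O1 has two neighbours here, C9 and N4, and N4 has three: O1, the ethyl carbon and its hydrogen. Two bonds change, and C9 is the atom they have in common: C9-O1 breaks and C9-N4 forms in the same step. One molecule goes in and one comes out, and the two are isomers. The product is an amine oxide. N4 now bears four different groups, which makes it a stereocentre drawn in one configuration, and it carries a formal positive charge. O1, now bonded to N4 alone, carries a formal negative charge.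

On geometries from B3LYP-D3(BJ)/def2-SVP throughout: electronic energies in the gas phase, with barriers from the minimum at the reactant end of the path. This step's barrier is 75.1 kcal/mol at B3LYP-D3(BJ)/def2-SVP and 75.0 kcal/mol at ωB97M-V/def2-TZVP: it moves by -0.1 kcal/mol. Among the 120 steps of its class computed alike the median move is -0.6 kcal/mol; between -2.1 kcal/mol and +3.6 kcal/mol lie eight of ten: this step lies inside that span. The class moves by -0.6 kcal/mol in the median, by less than its allowance; on a single step the median may help or not; for a next step computed alike expect the barrier at ωB97M-V/def2-TZVP within 4.2 kcal/mol of its barrier at B3LYP-D3(BJ)/def2-SVP plus the class's median: it held in eight of ten or more of these steps. With nothing added this step's barrier at B3LYP-D3(BJ)/def2-SVP lies 0.1 kcal/mol from the one at ωB97M-V/def2-TZVP; the class's median brings it to 74.5 kcal/mol, which is 0.5 kcal/mol off: within the allowance; on this step the median added makes the miss larger, not smaller. The 120 steps counted include this step.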